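What happens in the step `Fc1cccc([C:9]#[N+:1][O-:7])c1.COC(=O)[C:2]#[C:3]C(F)(F)F>>COC(=O)[c:2]1[o:7][n:1][c:9](-c2cccc(F)c2)[c:3]1C(F)(F)F`, and what can be said of its barrier?

The ring of reacting atoms at the saddle point has five members, C9, N1, O7, C2 and C3, and every bond that changes lies in it. The step drawn here, read from left to right, is a 1,3-dipolar cycloaddition of a nitrile oxide to an alkyne.

The nitrile oxide is a chain of three reacting atoms. C9 stands at one end, joined to N1 by a triple bond. N1 carries the positive formal charge and is joined by a single bond to O7, which carries the negative formal charge. Beyond the chain, C9 bears a phenyl ring with one fluorine meta to C9.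

The alkyne has its triple bond between C2 and C3, and neither atom carries a hydrogen. C2 bears the methyl ester group, attached through the carbonyl carbon. C3 bears the trifluoromethyl group.

Two bonds form between the molecules. C9-C3 joins the carbon end of the nitrile oxide to the alkyne carbon with the trifluoromethyl group. O7-C2 joins the oxygen end to the alkyne carbon with the ester group. C9-N1 becomes a double bond, and C3-C2 becomes a double bond. N1-O7 is drawn as a single bond on both sides of the arrow.

New in the product is an isoxazole ring, drawn with no formal charges, in which O7 now bears C2 as well as N1. Its carbons keep their groups: the fluorophenyl ring on C9, the trifluoromethyl group on C3 and the ester group on C2.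

In this class two molecules meet at the saddle point; level, geometries and harmonic frequencies: B3LYP-D3(BJ)/def2-SVP, gas phase; both barriers count from the separated molecules. Added here is the change in zero-point energy, the energy that a molecule's vibrations keep even at absolute zero. In electronic energy 5.5 kcal/mol, with zero-point energy 5.8 kcal/mol: this reaction's correction comes to +0.3 kcal/mol. Over 118 counted reactions of the class: a median of +0.6 kcal/mol, +0.3 kcal/mol to +1.0 kcal/mol for four in five. For a further reaction of the class: its electronic barrier plus 0.6 kcal/mol, margin 0.4 kcal/mol: enough in at least four of five counted reactions. This reaction's own sum, 6.1 kcal/mol, misses the computed 5.8 kcal/mol by 0.3 kcal/mol: inside the margin.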